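What does it cost the radical carbon of this aryl ring to bond to the terminal carbon of its own allyl group?

The step as drawn is `c1c(ccc(c1C#Cc1cnc(nc1)N)C)C(N(C[CH:2]=[CH2:7])c1[c:9]c(-n2cnc(C)c2)cc(C(F)(F)F)c1)=O>>n1c(N)ncc(c1)C#Cc1c(C)ccc(c1)C(=O)N1c2cc(C(F)(F)F)cc([c:9]2[CH2:7][CH:2]C1)-n1cnc(C)c1`.

The drawing shows a closure of a six-membered ring by an aryl radical onto an allyl group.

Which bonds change? One bond forms: C7-C9 joins the terminal alkene carbon C7 to the ring carbon C9, which carries the unpaired electron in the reactant. As drawn, nothing breaks. C7-C2 becomes single, and the product carries its unpaired electron on C2, inside the new ring.

Which groups stand next to C9? One neighbouring ring carbon bears the amide nitrogen, and that nitrogen holds the allyl group. The other neighbour bears the imidazole ring. The trifluoromethyl group sits elsewhere on the aryl ring, and the amide's acyl part carries the alkyne and the aminopyrimidine. As drawn, none of these groups gains or loses a bond.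

How long is the alkene bond that has to change? The allyl group shows a C7-C2 length of 1.32 Å at the path's start.

What do the two bonds look like at the saddle point? The computed structure shows C7-C9 of length 2.36 Å at the transition state, with C7-C2 at 1.34 Å at the saddle point.

And once the ring has closed? The two bonds appear as C7-C9 measuring 1.51 Å at the product end of the path, with a C7-C2 separation of 1.49 Å at the end of the path.

What is the barrier? For the energies, gas-phase free energy (1 atm, 298 K, Grimme's treatment of low modes) is meant, counted from the minimum at the start of the path. The energies and structures were produced by OrbMol v2, a neural network potential. The computation shows a 3.2 kcal/mol barrier. One starting conformer stands behind the barrier.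

Where does the step come out? Its computed balance is a reaction energy of -39.4 kcal/mol between the path's two minima. The potential was built to copy ωB97M-V with def2-TZVPD.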